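Look at the step as drawn: `c1ccc(C[N:7]=[N+:1]=[N-:2])cc1.C[C:3]#[C:4]Br>>C[c:3]1[n:2][n:1][n:7](Cc2ccccc2)[c:4]1Br`. What sits on the reacting atoms? N7 carries the benzyl group, C3 carries a methyl group and C4 carries the bromine. N1 stands in the middle of the azide chain, and N2 is its unsubstituted terminal atom. Two bonds must form, N7-C4 and N2-C3. The product ring has five atoms, with the bromine-bearing C4 next to N7 and the methyl-bearing C3 next to N2.

The step drawn here, read from left to right, is a 1,3-dipolar cycloaddition of an azide to an alkyne.

What barrier would you guess from the structures alone? The forecaster reasoned that neither partner would be strongly activated. It reasoned that bromine would polarize the triple bond and make C4 the electrophilic end. The forecaster mistook N2 for the nucleophilic end of the azide, which is in fact the substituted nitrogen, N7. From that premise, the forecaster judged that joining N2 to C3 would get no electronic help. The forecaster expected a barrier somewhat above that of a plain alkyl azide with a plain alkyne, because the bromine should lower the alkyne's unoccupied orbital and keep the excess in check. What about the overall energy change? The forecaster reasoned that converting the triple bond and the unstable azide into the ring with two new sigma bonds would be strongly exothermic. It thought the substituents would neither stabilize the reactants nor destabilize the product much.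

Time to bring in the calculation. From here on, energies are given in electronic energy at ωB97M-V/def2-TZVP//B3LYP-D3(BJ)/def2-SVP in the gas phase and a barrier is counted from the separated molecules, unless something else is named. How high is the saddle point? The calculation gives a 19.5 kcal/mol barrier in electronic energy above the separated molecules at ωB97M-V/def2-TZVP//B3LYP-D3(BJ)/def2-SVP in the gas phase. The blind forecast of 27.0 kcal/mol for the barrier in electronic energy above the separated molecules at ωB97M-V/def2-TZVP//B3LYP-D3(BJ)/def2-SVP in the gas phase lies 7.5 kcal/mol over the calculated value.

Now take the kinds of energy in turn. Zero-point energy brings you to a 20.2 kcal/mol barrier in electronic energy with zero-point energy above the separated molecules at ωB97M-V/def2-TZVP//B3LYP-D3(BJ)/def2-SVP in the gas phase. Enthalpy offers a 19.8 kcal/mol barrier in enthalpy above the separated molecules at ωB97M-V/def2-TZVP//B3LYP-D3(BJ)/def2-SVP in the gas phase. And free energy? There you meet a 31.8 kcal/mol barrier in free energy (harmonic, 1 atm) above the separated molecules at ωB97M-V/def2-TZVP//B3LYP-D3(BJ)/def2-SVP in the gas phase.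

The treatment of low modes after Grimme places each vibration's entropy between that of a harmonic oscillator and that of a free rotor, the softer the vibration the closer to the rotor, while zero-point energy and enthalpy stay harmonic. That treatment yields a 32.7 kcal/mol barrier in free energy (low modes after Grimme, 1 atm) above the separated molecules at ωB97M-V/def2-TZVP//B3LYP-D3(BJ)/def2-SVP in the gas phase. Change the standard state and you find a 30.0 kcal/mol barrier in free energy (harmonic, 1 M) above the separated molecules at ωB97M-V/def2-TZVP//B3LYP-D3(BJ)/def2-SVP in the gas phase. Keep that standard state, use the Grimme treatment, and you arrive at a 30.8 kcal/mol barrier in free energy (low modes after Grimme, 1 M) above the separated molecules at ωB97M-V/def2-TZVP//B3LYP-D3(BJ)/def2-SVP in the gas phase.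

What about the level of theory? Here the structures stay fixed and only the method changes: on the geometries optimised at B3LYP-D3(BJ)/def2-SVP, the saddle point's and those of the minima on both sides, the barrier in electronic energy above the separated molecules in the gas phase comes to 13.8 kcal/mol at B3LYP-D3(BJ)/def2-SVP, 13.1 kcal/mol at B3LYP-D3(BJ)/6-31G(d), 14.2 kcal/mol at PBE0-D3(BJ)/def2-SVP, 18.3 kcal/mol at ωB97X-D/def2-SVP and 19.5 kcal/mol at ωB97M-V/def2-TZVP. Now compare each with the geometry's own level. From B3LYP-D3(BJ)/def2-SVP to B3LYP-D3(BJ)/6-31G(d)//B3LYP-D3(BJ)/def2-SVP the barrier, counted from the separated molecules, moves by 0.7 kcal/mol: the two values count as about the same; both barriers are in electronic energy in the gas phase. Likewise, from B3LYP-D3(BJ)/def2-SVP to PBE0-D3(BJ)/def2-SVP//B3LYP-D3(BJ)/def2-SVP the barrier, counted from the separated molecules, moves by 0.4 kcal/mol: the two values count as about the same; both barriers are in electronic energy in the gas phase. Finally, from B3LYP-D3(BJ)/def2-SVP to ωB97X-D/def2-SVP//B3LYP-D3(BJ)/def2-SVP the barrier, counted from the separated molecules, rises by 4.5 kcal/mol; both barriers are in electronic energy in the gas phase.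

Where does the step lead? The path ends with a reaction energy of -72.9 kcal/mol in electronic energy between the minima at the two ends of the path at ωB97M-V/def2-TZVP//B3LYP-D3(BJ)/def2-SVP in the gas phase. You can also read a reaction energy of -70.3 kcal/mol in electronic energy between the minima at the two ends of the path at B3LYP-D3(BJ)/def2-SVP in the gas phase. The step also shows a reaction energy of -78.1 kcal/mol in electronic energy between the separate, relaxed molecules of the two sides at ωB97M-V/def2-TZVP//B3LYP-D3(BJ)/def2-SVP in the gas phase. The blind forecast of -62.0 kcal/mol for the reaction energy in electronic energy between the separate, relaxed molecules of the two sides at ωB97M-V/def2-TZVP//B3LYP-D3(BJ)/def2-SVP in the gas phase lies 16.1 kcal/mol over the calculated value.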